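Let us start with what hangs on the reacting carbons of `C1CC1/[CH:1]=[CH:2]/COC/[CH:5]=[CH:3]/[CH:8]=[CH2:9]`. C1 carries the cyclopropyl group. C2 carries one methylene end of a methylene-oxygen-methylene chain, and C5 carries the other end. C9 is an unsubstituted methylene terminus. The four carbons C5, C3, C8 and C9 make up the diene, and the double bond between C1 and C2 is its partner. In going to `C1CC1[C@H:1]1[CH2:9][CH:8]=[CH:3][C@H:5]2COC[C@@H:2]21`, C9-C1 forms and C5-C2 forms. C8-C3 rises to a double bond, while C9-C8, C3-C5 and C1-C2 each drop to a single bond. The product has a cyclohexene ring that shares an edge with a five-membered ring holding the oxygen, and the shape of the transition state is trans.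

What would one say with no computer at hand? The forecaster reasoned that neither partner carries a polarizing group. It thought that the cyclopropyl group would give almost no electronic help. The tether was expected to be twisted by the trans arrangement, and that twist should make the climb somewhat costlier than for two free partners. For the reaction energy, the forecaster argued that trading two pi bonds for two sigma bonds should release much energy, and it thought that the lost conjugation and the new fused rings would take some of it back.

Now we need an energy, and first our convention: what follows is electronic energy at ωB97M-V/def2-TZVP on geometries from B3LYP-D3(BJ)/def2-SVP in the gas phase wherever nothing else is named, with each barrier counted from the reactant at its lowest located minimum. For this saddle point we write on the board a barrier of 29.4 kcal/mol in electronic energy above the reactant at its lowest located minimum at ωB97M-V/def2-TZVP//B3LYP-D3(BJ)/def2-SVP in the gas phase. On the height of the climb, the blind forecast of 25.0 kcal/mol for the barrier in electronic energy above the reactant at its lowest located minimum at ωB97M-V/def2-TZVP//B3LYP-D3(BJ)/def2-SVP in the gas phase lies 4.4 kcal/mol under the calculated value. The blind forecast of -32.0 kcal/mol for the reaction energy in electronic energy between the separate, relaxed molecules of the two sides at ωB97M-V/def2-TZVP//B3LYP-D3(BJ)/def2-SVP in the gas phase lies 3.7 kcal/mol over the calculated value.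

Next we walk through the kinds of energy. With the vibrational ground level included, going from electronic energy to electronic energy with zero-point energy at B3LYP-D3(BJ)/def2-SVP in the gas phase moves the barrier, counted from the reactant at its lowest located minimum, by 0.7 kcal/mol, which counts as about the same. For the thermal step, going from electronic energy to enthalpy at B3LYP-D3(BJ)/def2-SVP in the gas phase moves the barrier, counted from the reactant at its lowest located minimum, by 0.6 kcal/mol, which counts as about the same. The free energy of activation is what separates the saddle point from the reactant once thermal and entropic terms are both counted. The harmonic treatment yields a barrier of 33.4 kcal/mol in free energy (harmonic, 1 atm) above the reactant at its lowest located minimum at ωB97M-V/def2-TZVP//B3LYP-D3(BJ)/def2-SVP in the gas phase. Treating the soft vibrations differently, we get a barrier of 32.3 kcal/mol in free energy (low modes after Grimme, 1 atm) above the reactant at its lowest located minimum at ωB97M-V/def2-TZVP//B3LYP-D3(BJ)/def2-SVP in the gas phase. With the other standard state the board shows a barrier of 32.3 kcal/mol in free energy (low modes after Grimme, 1 M) above the reactant at its lowest located minimum at ωB97M-V/def2-TZVP//B3LYP-D3(BJ)/def2-SVP in the gas phase.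

Then the levels: keeping the structures of the saddle point and of the minima on both sides as B3LYP-D3(BJ)/def2-SVP gave them, the barrier in electronic energy above the reactant at its lowest located minimum in the gas phase is 24.6 kcal/mol at B3LYP-D3(BJ)/def2-SVP, 26.6 kcal/mol at M06-2X/6-31G(d), 29.7 kcal/mol at ωB97X-D/6-311+G(d,p) and 29.4 kcal/mol at ωB97M-V/def2-TZVP. Against the geometry's own level, going from B3LYP-D3(BJ)/def2-SVP to ωB97X-D/6-311+G(d,p)//B3LYP-D3(BJ)/def2-SVP, in electronic energy in the gas phase, raises the barrier, counted from the reactant at its lowest located minimum, by 5.1 kcal/mol. Finally the surroundings: going from the gas phase to the SMD (solvation model based on density) continuum model of toluene at B3LYP-D3(BJ)/def2-SVP, in electronic energy, moves the barrier, counted from the reactant at its lowest located minimum, by 0.8 kcal/mol, which counts as about the same, and going from the gas phase to the SMD (solvation model based on density) continuum model of acetonitrile at B3LYP-D3(BJ)/def2-SVP, in electronic energy, moves the barrier, counted from the reactant at its lowest located minimum, by 0.8 kcal/mol, which counts as about the same.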